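`CC(=O)c1ccc(/[N:9]=[CH:1]/[O:2][C:4](C)=O)cc1>>CC(=O)c1ccc([N:9]([C:4](C)=O)[CH:1]=[O:2])cc1`

`C[C:4](=O)[O:2]/[CH:1]=[N:9]/c1ccccc1>>C[C:4](=O)[N:9](c1ccccc1)[CH:1]=[O:2]`

The pair shown is made of two reactions of a single class: from left to right as drawn, a Mumm rearrangement each time.

One change separates the two: the 4-acetylphenyl member has an acetyl group on the ring carbon opposite the one bonded to N9, and the phenyl member has a hydrogen on that carbon. Left-hand side, for each member: one molecule in which N9 carries the ring and is double-bonded to C1. C1 carries a hydrogen and O2, and O2 is bonded to C4, the carbonyl carbon of an acetyl group. Right-hand side, for each member: again one molecule, with N9 bonded to three carbons, namely the ring carbon, C1 and C4. C1 is now a formyl carbon, with its hydrogen and a double bond to O2. For both members, N9-C4 is a new bond on the right-hand side, and O2-C4 is lost. C1-O2 rises to a double bond, and C1-N9 drops to a single bond. Note to self: the ring acetyl group of the 4-acetylphenyl member is a separate group from the one that holds C4, and none of its atoms is labelled. On both sides the changed group is further off: it stands on no atom whose bonds change and next to none, with the ring between it and N9.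

Reaction energies are ranked with their signs, the more negative being the lower, and not ranked at 1.0 kcal/mol or less apart; the structures of reactants and products were optimised once, in the gas phase, and both media use them; one definition serves both members: right-hand side less left-hand side, taken between the reactant and the product, each at its lowest located minimum; the four reaction energies are electronic energies, computed at B3LYP-D3(BJ)/def2-SVP.

In the gas phase the 4-acetylphenyl member shows a reaction energy of -12.4 kcal/mol, the phenyl member one of -17.5 kcal/mol: the phenyl member is lower in reaction energy by 5.1 kcal/mol.

For the reaction energy in a conductor-like polarizable continuum model of toluene the calculation returns -13.2 kcal/mol for the 4-acetylphenyl member and -18.5 kcal/mol for the phenyl member: a difference of 5.3 kcal/mol, and the phenyl member lies lower.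

The difference, the phenyl member's reaction energy less the 4-acetylphenyl member's, is what a formal exchange would cost or give: the phenyl member's reaction forwards together with the 4-acetylphenyl member's backwards.

The shifts from the gas phase to the conductor-like model of toluene are -0.8 kcal/mol (the 4-acetylphenyl member) and -1.0 kcal/mol (the phenyl member); the difference between the two changes by 0.2 kcal/mol, from -5.1 kcal/mol to -5.3 kcal/mol.

In this class, where 136 pairs of 109 reactions are counted, the median shift of a reaction energy is 0.5 kcal/mol in size, the median change of a difference 0.3 kcal/mol; eight in ten differences change by 0.6 kcal/mol or less; a lower member is named in the gas phase in 96 pairs; in the conductor-like model of toluene that member stays lower in 93, gives way in none, and the call is too close in 3; this pair is part of that count.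

Looking ahead to the next pair of this class, the difference in the gas phase serves as the estimate in the conductor-like model of toluene, to within 0.6 kcal/mol eight times out of ten; the ranking is kept in 93 of 96 ranked pairs; single reaction energies are shifted more, but less than twice as much: 0.5 kcal/mol against 0.3 kcal/mol in the median; what is measured is the change of medium, not the error of the continuum model.

For this pair the rule is off by 0.2 kcal/mol, a miss within the 0.6 kcal/mol that covers eight pairs in ten; and the phenyl member keeps the lower reaction energy from the gas phase to the conductor-like model of toluene.

How often such an estimate holds was counted on some computed cases of the class; for further cases it may hold less often.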